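Both paths start from the same two molecules, the nitrone `C=CC[N+:8](=[CH2:7])[O-:3]` and the alkyne `CC(C)(C)[C:2]#[CH:9]`, and what has to be known at the outset is which atom meets which. The alkyne has two distinct ends: C2 carries the tert-butyl group and C9 carries a hydrogen. The nitrone offers two ends as well, the methylene carbon C7 and the oxygen O3, each bonded to N8. Two pairings are open. On the substituted carbon at carbon path, drawn as `C=CC[N+:8](=[CH2:7])[O-:3].CC(C)(C)[C:2]#[CH:9]>>C=CC[N:8]1[CH2:7][C:2](C(C)(C)C)=[CH:9][O:3]1`, C7-C2 forms and O3-C9 forms. On the substituted carbon at oxygen path, drawn as `C=CC[N+:8](=[CH2:7])[O-:3].CC(C)(C)[C:2]#[CH:9]>>C=CC[N:8]1[CH2:7][CH:9]=[C:2](C(C)(C)C)[O:3]1`, C7-C9 forms and O3-C2 forms. Each product holds a ring of five atoms, N8, C7, the two alkyne carbons and O3, and in each C7-N8 drops to a single bond and C2-C9 drops from a triple to a double bond. The drawings differ in one thing: whether the tert-butyl group ends up on the ring carbon joined to C7 or on the ring carbon joined to O3.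

The drawings leave the real questions open. How far along is each transition state? How high does each barrier stand? Do the two new bonds keep pace with each other? Where does the charge sit on the reacting atoms?

Charges are IAO charges and bond orders are Wiberg bond orders in the IAO basis, at B3LYP-D3(BJ)/def2-SVP. Each transition state has the reacting atoms in a ring of five. Where on its path does each one stand? The transition state is early in both paths. Two measures can be laid next to each other at once, the progress of the forming bonds and the charge on the methylene carbon. The two paths are about the same in the mean share of their change in bond order that the two forming bonds have made and the charge on C7, all at the transition state.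

Only now does height come in. What follows is electronic energy at ωB97M-V/def2-TZVP on geometries from B3LYP-D3(BJ)/def2-SVP in the gas phase, with each barrier counted from the separated molecules, wherever nothing else is named. Which heights do the two paths come to? For the pair of barriers, from the substituted carbon at oxygen path to the substituted carbon at carbon path the barrier in electronic energy above the separated molecules at ωB97M-V/def2-TZVP//B3LYP-D3(BJ)/def2-SVP in the gas phase goes up by 2.5 kcal/mol, from 11.1 kcal/mol to 13.6 kcal/mol. Which path does the calculation place in front? The substituted carbon at oxygen path is favoured over the substituted carbon at carbon path, of the paths computed.

What sets the two transition states apart? A sceptic starts with the balance between the two new bonds. The synchronicity at the transition state of the substituted carbon at oxygen path, 0.84, is smaller than that at the transition state of the substituted carbon at carbon path, 0.94. And the two bonds of one path, taken by themselves? At the transition state of the substituted carbon at carbon path, C7-C2 and O3-C9 are about equally far along.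

Then the charges, atom by atom. O3 takes part on both paths: the charge on O3 at the transition state of the substituted carbon at carbon path, -0.43 e, is more positive than that at the transition state of the substituted carbon at oxygen path, -0.47 e. The alkyne carbons come next, with a charge of -0.10 e on C2 at the transition state of the substituted carbon at carbon path and a charge of -0.18 e on C9. Across the fork stand a charge of -0.28 e on C9 at the transition state of the substituted carbon at oxygen path and a charge of 0.02 e on C2.

A further quantity is still open: the energy of the two sides of each reaction. The reaction energy in electronic energy between the separate, relaxed molecules of the two sides at ωB97M-V/def2-TZVP//B3LYP-D3(BJ)/def2-SVP in the gas phase on the substituted carbon at carbon path, -49.9 kcal/mol, is higher than that on the substituted carbon at oxygen path, -53.1 kcal/mol. One last question: how does the comparison of barriers read with the energies taken from the method that made the geometries? The barrier in electronic energy above the separated molecules at B3LYP-D3(BJ)/def2-SVP in the gas phase on the substituted carbon at oxygen path, 5.8 kcal/mol, is lower than that on the substituted carbon at carbon path, 8.8 kcal/mol.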